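`COc1ccc([C@H](C)[CH:9]=[O+:4][BH3-:5])cc1`

H5-C9 has to be made and B5-H5 has to be broken in `COc1ccc([C@H](C)[CH:9]=[O+:4][BH3-:5])cc1>>COc1ccc([C@H](C)[CH2:9][O:4][BH2:5])cc1`. The step drawn here, read from left to right, is a hydride shift from boron to carbon in the Lewis adduct of a borane and a carbonyl compound.

On the left stands one molecule, `[BH3-:5][O+:4]=[CH:9][C@@H](C)c1ccc(OC)cc1`: an aldehyde whose carbonyl oxygen, O4, is bonded to the boron atom B5 of a borane unit. B5 carries three hydrogens, and H5 is one of them. The drawing puts a formal negative charge on B5 and a formal positive charge on O4. C9 is the carbonyl carbon, double-bonded to O4, with one hydrogen of its own. The carbon next to C9 is a stereocentre bearing a methyl group and a para-methoxyphenyl ring.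

On the right stands again one molecule, `[BH2:5][O:4][CH2:9][C@@H](C)c1ccc(OC)cc1`: an alkoxyborane, in which the former aldehyde carbon is a methylene carbon attached through O4 to boron. The atoms on the right are exactly the atoms on the left, and nothing enters from outside. H5-C9 is the new bond, and C9 now carries two hydrogens. B5-H5 is lost, which leaves two hydrogens on B5. C9-O4 drops to a single bond. The product is drawn with neither formal charge: B5 and O4 are both neutral on that side.

The geometries, the harmonic frequencies and the energies all come from one level, B3LYP-D3(BJ)/def2-SVP in the gas phase; the class is one in which one molecule becomes another; the two reaction energies told here are taken between the reactant and the product, each at its lowest located minimum, as the product side's energy less the reactant side's; each species counts as an ideal gas at 1 atm, 298.15 K. This step's reaction energy is -36.7 kcal/mol in electronic energy and -33.3 kcal/mol in free energy: a correction of +3.4 kcal/mol. The number of molecules stays the same, so translation and nearly all rotation carry over: the entropy term alone comes to +1.1 kcal/mol; the rest of the correction, +2.3 kcal/mol, is zero-point energy and thermal enthalpy. Class aside, over 14,077 computed steps in which one molecule becomes another, none larger than 26 non-hydrogen atoms, the median correction is 0.0 kcal/mol, four in five from -1.7 kcal/mol to +2.8 kcal/mol; where no class is known, nothing is added to the electronic reaction energy; keep a margin of 2.8 kcal/mol. Counting this class alone, 253 steps give a median correction of +2.8 kcal/mol, four in five between +1.7 kcal/mol and +3.7 kcal/mol; this step lies inside that range. The class's rule gives a further step's reaction energy in free energy as its electronic reaction energy plus 2.8 kcal/mol, give or take 1.1 kcal/mol, as far as that range reaches from the median; it is the correction's spread that the margin measures: how accurate the reaction energy is at this level is another matter. Worked on this step, the rule by the count of molecules keeps -36.7 kcal/mol; computed: -33.3 kcal/mol; 3.4 kcal/mol apart, outside the count's margin of 2.8 kcal/mol. Worked with the class's median, -36.7 kcal/mol plus 2.8 kcal/mol comes to -33.9 kcal/mol, 0.6 kcal/mol from the computed -33.3 kcal/mol, inside the class's margin of 1.1 kcal/mol; of the two the class's rule lands nearer.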